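`C1N(Cc2c[c:5](-[c:2]3ccc(F)cc3)[n:10](-[c:4]3[cH:7]cc(F)c[c:1]3[F:6])[c:8]2[CH3:3])CCN(C)C1`

The part that moves is the single bond N10-C4, the link between a pyrrole nitrogen and a benzene ring, in this molecule: `C1N(Cc2c[c:5](-[c:2]3ccc(F)cc3)[n:10](-[c:4]3[cH:7]cc(F)c[c:1]3[F:6])[c:8]2[CH3:3])CCN(C)C1`. The five-membered ring is an aromatic pyrrole, with N10 flanked by C5 and C8. The ring carbon next to C8 carries a methylene bridge to a piperazine ring, and the far nitrogen of that piperazine carries a methyl group. The six-membered ring on N10 holds C4, C1 and C7, and it has a further fluorine on the carbon opposite C4. The ring attached through C5-C2 carries one fluorine opposite C2.

No bond forms or breaks: this is a biaryl-type turn through the plane. Start and end share one drawing, and the question is the path between them. The origin of energies and coordinates is OrbMol v2, a neural network potential. The four positions flanking the moving bond come first. Around N10-C4, C1 bears a fluorine, C7 bears a hydrogen, C8 bears a methyl group and C5 bears an aryl ring.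

Two pairings are open to the turning ring, and the drawing leaves the choice unsettled. Which neighbours face each other as the rings pass? How far do the two ring planes come towards each other at the top of the path? Which contacts tighten there, and how tight do they become? Does the moving bond stretch, and does the angle at C4 open? How high is the climb, and does the end lie level with the start?

The pairing comes first. At the saddle point C8 faces C7 and C5 faces C1. The ring planes give the shape of the turn. The angle between the two ring planes reads 12° in the transition structure, against about 65° at the start and about 65° at the end. At the saddle point the torsion C8-N10-C4-C1 comes to -173°. Two contacts mark the passage. At the transition state, where C8 meets C7, H3···H7 is down to 1.87 Å. Where C5 passes C1, C2···F6 closes to 2.49 Å at the saddle. The frame around the moving bond answers the remaining geometric questions. N10-C4 stands at 1.44 Å at the transition state, against 1.42 Å at the start and 1.42 Å at the end. The angle N10-C4-C1 reads 126° in the transition state, against 121° at the start and 121° at the end.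

The potential imitates ωB97M-V/def2-TZVPD. The energies answer what is left. The zero is the first minimum, with gas-phase electronic energy. The turn requires a climb of 24.7 kcal/mol to the saddle point. The path began from one starting conformer. The end minus the start comes to 0.5 kcal/mol, and the two count as level. Only this passage was computed, not the one that brings C8 past C1.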